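`COc1ccc(/[CH:7]=[N+:3](/C)[O-:2])cc1.FC(F)(F)[C:5]#[CH:8]`

I start with the bonds. C7-C8 forms. O2-C5 forms. Those are the two new bonds, and nothing breaks outright. The drawn structures also show that C7-N3 drops to a single bond and that C8-C5 drops to a double bond.

Now the molecules. One partner is `COc1ccc(/[CH:7]=[N+:3](/C)[O-:2])cc1`. In it C7 carries a hydrogen and the methoxy-substituted aryl ring, N3 carries a methyl group and a formal positive charge, and O2 carries the formal negative charge. The other partner is `FC(F)(F)[C:5]#[CH:8]`. Its C8 is the end with the hydrogen, and C5 bears the trifluoromethyl group. I write the whole change as `COc1ccc(/[CH:7]=[N+:3](/C)[O-:2])cc1.FC(F)(F)[C:5]#[CH:8]>>COc1ccc([C@H:7]2[N:3](C)[O:2][C:5](C(F)(F)F)=[CH:8]2)cc1`.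

I trace the connections. C7 goes to C8. O2 goes to C5. C7, N3 and O2 are already linked in a chain, and C5 and C8 are already joined, so a ring closes. At the transition state the reacting atoms form a ring of five atoms. The product `COc1ccc([C@@H]2C=C(C(F)(F)F)ON2C)cc1` keeps the trifluoromethyl group on the carbon next to oxygen.

My questions are these. Does the path have a stop on the way, or does it run through? Where on the path does the transition state lie? How high is the barrier? Where does each new bond reach the midpoint of its change?

I fix my terms, and I do it once. On the bonding side, by bond order is meant the Wiberg bond order in the IAO basis, by charge the IAO charge. On the energy side, unless something else is named, an energy here is an electronic energy at B3LYP-D3(BJ)/def2-SVP in the gas phase, and a barrier is counted from the complex of the two partners.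

The stop on the way is the thing to settle now. In the calculation, the path runs in one stage. Good. I have one saddle point to find.

I walk in from the reactant end. I watch the two gaps, carbon to carbon and oxygen to carbon, and the energy beside them. The computed path shows that at 26% of the stretch of the path in which the bonds change the electronic energy at B3LYP-D3(BJ)/def2-SVP in the gas phase is 11.2 kcal/mol above the complex of the two partners, with C7-C8 at 2.44 Å (bond order 0.15), O2-C5 at 2.19 Å (0.17).

Next I look for the top. According to the calculation, the transition state comes at 44% of the stretch of the path in which the bonds change. And judged by how far the bond changes have come, the transition state is early.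

How high is it there? The climb comes out as a 14.1 kcal/mol barrier in electronic energy above the complex of the two partners at B3LYP-D3(BJ)/def2-SVP in the gas phase. On the same geometry a second energy evaluation returns a 15.7 kcal/mol barrier in electronic energy above the complex of the two partners at ωB97M-V/def2-TZVP//B3LYP-D3(BJ)/def2-SVP in the gas phase.

I step over the top and look at the same two gaps again. On the far side, at 49% of the stretch of the path in which the bonds change the electronic energy at B3LYP-D3(BJ)/def2-SVP in the gas phase is 13.7 kcal/mol above the complex of the two partners, with C7-C8 at 2.15 Å (bond order 0.41), O2-C5 at 1.96 Å (0.42).

One question is left, the midpoint of each new bond. For the carbon-carbon bond, C7-C8 is half changed at 55% of the stretch of the path in which the bonds change. For the oxygen-carbon bond, O2-C5 is half changed at 58% of that stretch.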